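Start with what sits on the reacting atoms. In `C/[N+:9]([CH2-:3])=[CH:4]\[C:6](C)=O` N9 is bonded to three carbons: its methyl group, C3 and C4. N9 carries the formal positive charge, and C3, a methylene end, carries the formal negative charge. C4 is joined to N9 by a double bond, bears one hydrogen, and holds an acetyl group through its carbonyl carbon C6. In `CC(C)[C:2]#[CH:7]` the triple bond runs between C2 and C7. C2 carries an isopropyl group, and C7 carries a hydrogen.

Now put the two molecules side by side and see what becomes of them: `C/[N+:9]([CH2-:3])=[CH:4]\[C:6](C)=O.CC(C)[C:2]#[CH:7]>>CC(C)[C:2]1=[CH:7][C@@H:4]([C:6](C)=O)[N:9](C)[CH2:3]1`. The step drawn here, read from left to right, is a 1,3-dipolar cycloaddition of an azomethine ylide to an alkyne.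

As drawn, two bonds form, C4-C7 and C3-C2. C7-C2 is drawn triple on the left and double on the right, and N9-C4 goes from double to single. The product holds a five-membered ring, and neither of the formal charges remains in it. Take your pencil and trace that ring: you go from N9 to C3, on to C2 and C7, then to C4 and back to N9. You can read the substituents straight off the drawing too. The isopropyl group stands on C2, next to C3; the acetyl group stands on C4, next to C7; the methyl group stays on N9.

What the drawing leaves open needs numbers, and two conventions come with them. Here the level is B3LYP-D3(BJ)/def2-SVP in the gas phase, energies are told in electronic energy and a barrier is measured from the complex of the two partners, save where something else is named. The bond orders are of Wiberg's kind, in the IAO basis.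

Where does the transition state lie? The transition state lies at 35% of the stretch of the path in which the bonds change. Look there at C4-C7 and C3-C2: at 35% of the stretch of the path in which the bonds change, the electronic energy at B3LYP-D3(BJ)/def2-SVP in the gas phase is 9.6 kcal/mol above the complex of the two partners, with C4-C7 at 2.47 Å (bond order 0.22), C3-C2 at 2.30 Å (0.28).

How high is the climb? The calculation gives a barrier of 9.6 kcal/mol at B3LYP-D3(BJ)/def2-SVP in the gas phase, in electronic energy, above the complex of the two partners. Beside it stands a barrier of 10.7 kcal/mol at ωB97M-V/def2-TZVP//B3LYP-D3(BJ)/def2-SVP in the gas phase, in electronic energy, above the complex of the two partners.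

The shape of this transition state is s-cis, a word that refers to the non-reacting carbonyl group on C4.

Is this transition state early or late? Early or late is judged here by the bond orders: on average the two forming bonds have come 25% of their way at the transition state (early under 40%, late over 60%), which makes it early; the place on the way, in per cent of the stretch, is a second measure. Along the path the bonds change in one stage.

Then look once more at C4-C7 and C3-C2: at 98% of the stretch of the path in which the bonds change, the electronic energy at B3LYP-D3(BJ)/def2-SVP in the gas phase is 40.8 kcal/mol below the complex of the two partners, with C4-C7 at 1.66 Å (bond order 0.92), C3-C2 at 1.55 Å (0.97). The point at 98% of that stretch is not the path's end: its energy stands 21.0 kcal/mol above the minimum at the product end of the path. The step has a reaction energy of -61.8 kcal/mol at B3LYP-D3(BJ)/def2-SVP in the gas phase, in electronic energy, between the minima at the two ends of the path.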